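Notes to self on the azide step. Start at the reactant end, with every bond still as drawn: `N#Cc1ccc([N:6]=[N+:1]=[N-:5])cc1.NC(=O)[CH:7]=[CH2:2]>>N#Cc1ccc([N:6]2[N:1]=[N:5][CH2:2][C@@H:7]2C(N)=O)cc1`.

The left side. The azide chain runs N6, N1, N5. N6 carries the benzene ring, whose cyano group stands para to it; N1 in the middle has the formal plus charge, and N5 at the tip has the formal minus. In the other partner, C7 and C2 share the double bond. C7 bears the amide group and one hydrogen, and C2 is the methylene end.

The right side. N6 is now bonded to C7 and N5 to C2, so a five-membered ring closes through N6, N1, N5, C2 and C7. Two bonds form, N6-C7 and N5-C2. C7-C2 drops to a single bond, and N6-N1 drops to a single bond. N1 and N5 are drawn with a double bond in the ring, and the formal charges are gone. The aryl group stays on N6, the amide group stays on C7, and C7 is now a stereocentre.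

The step drawn here, read from left to right, is a 1,3-dipolar cycloaddition of an azide to an alkene.

Energies and the place of the transition state stay open in the drawing. The numbers to come use one convention: the level is B3LYP-D3(BJ)/def2-SVP in the gas phase and the energies are given in electronic energy, unless something else is named; a barrier is counted from the complex of the two partners. The bond orders are of Wiberg's kind, in the IAO basis.

The atoms to watch are the pairs N6 with C7 and N5 with C2. 3% into the stretch of the path in which the bonds change, the electronic energy at B3LYP-D3(BJ)/def2-SVP in the gas phase stands at 7.0 kcal/mol above the complex of the two partners; N6-C7 is 2.51 Å long (bond order 0.05), N5-C2 is 2.64 Å long (0.06).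

The path runs in one stage. Where does the transition state lie? The transition state lies at 46% of the stretch of the path in which the bonds change. How far have the bond changes come there? Judged by how far the bond changes have come at the transition state, 36% on average (under 40% early, over 60% late), the transition state is early; the per cent of the stretch says where it lies on the way, which is another measure.

In the optimised structure of the transition state the reacting atoms form a ring of five atoms. The shape is s-trans: the carbonyl group on C7 has its oxygen on the side of its bond to C7 away from the double bond C7-C2.

Now look again at N6-C7 and N5-C2. 46% into the stretch of the path in which the bonds change, the electronic energy at B3LYP-D3(BJ)/def2-SVP in the gas phase stands at 15.9 kcal/mol above the complex of the two partners; N6-C7 is 2.16 Å long (bond order 0.30), N5-C2 is 2.08 Å long (0.40). At 46% of that stretch the path is not yet at its end: the energy there lies 40.0 kcal/mol above the minimum at the product end of the path. The calculation gives a reaction energy of -24.1 kcal/mol in electronic energy between the minima at the two ends of the path at B3LYP-D3(BJ)/def2-SVP in the gas phase.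

How high is the climb to the transition state? The step has a barrier of 15.9 kcal/mol in electronic energy above the complex of the two partners at B3LYP-D3(BJ)/def2-SVP in the gas phase. Beside it stands a barrier of 21.1 kcal/mol in electronic energy above the complex of the two partners at ωB97M-V/def2-TZVP//B3LYP-D3(BJ)/def2-SVP in the gas phase.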